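`C[CH:9](O[C:6](N)=[O:3])[C:2](N)=O`

I start with the bonds. C9-C6 forms. C2-O3 forms. C9-C2 breaks. C6-O3 drops to a single bond. That is the whole list, and I hold on to it.

Now the structures. The reactant is `C[CH:9](O[C:6](N)=[O:3])[C:2](N)=O`. C9 carries a methyl group, an oxygen that links it to C6, and the amide carbon C2. C6 bears an amino group and the double bond to O3. The product is `C[CH:9]1O[C:6]1(N)[O:3][C:2](N)=O`. There C9, the linking oxygen and C6 make a three-membered ring. O3 is now a bridge between C6 and C2.

I read that as a shift of the amide group. C2 leaves C9 and lands on O3. C9 takes up C6 in exchange. At the saddle point the reacting atoms form a ring of four atoms: C9, C6, O3 and C2.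

The saddle point and the minima on both sides were optimised at B3LYP-D3(BJ)/def2-SVP. Every other level is a single point on those geometries. I fix the convention once: unless something else is named, an energy here is an electronic energy at B3LYP-D3(BJ)/def2-SVP in the gas phase, and a barrier is counted from the minimum at the reactant end of the path.

What is open? How high is the barrier at the geometry's own level? What does the dispersion term do to it? What does the step to the other level do to it? How far apart do the reaction energies lie?

I take the shifts before the barriers. As for the dispersion term, at B3LYP-D3(BJ)/def2-SVP, in electronic energy, the D3(BJ) dispersion term moves the barrier, counted from the minimum at the reactant end of the path, by 0.3 kcal/mol, which counts as about the same. Next the other level: going from B3LYP-D3(BJ)/def2-SVP to M06-2X/def2-TZVP//B3LYP-D3(BJ)/def2-SVP, in electronic energy in the gas phase, raises the barrier, counted from the minimum at the reactant end of the path, by 1.7 kcal/mol.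

Now the barriers themselves, in the same order. For this saddle point, the barrier in electronic energy above the minimum at the reactant end of the path in the gas phase, always with the saddle point and the minima on both sides as optimised at B3LYP-D3(BJ)/def2-SVP, comes to 92.7 kcal/mol at B3LYP-D3(BJ)/def2-SVP, 92.4 kcal/mol at B3LYP/def2-SVP and 94.4 kcal/mol at M06-2X/def2-TZVP.

The reaction energies get their own turn. The geometry's own level gives a reaction energy in electronic energy between the minima at the two ends of the path at B3LYP-D3(BJ)/def2-SVP in the gas phase that comes to 37.0 kcal/mol. With the dispersion term left out, I find a reaction energy in electronic energy between the minima at the two ends of the path at B3LYP/def2-SVP//B3LYP-D3(BJ)/def2-SVP in the gas phase that comes to 36.0 kcal/mol. The remaining single points yield a reaction energy in electronic energy between the minima at the two ends of the path at M06-2X/def2-TZVP//B3LYP-D3(BJ)/def2-SVP in the gas phase that comes to 30.3 kcal/mol.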